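Start with the drawing, `CO[C:3]1=[CH:6][C@@H:10]2[O:4][C:1](=O)[C@@:8]1(C(F)(F)F)[CH:2]=[CH:9]2>>O=[C:1]=[O:4].CO[c:3]1[c:8](C(F)(F)F)[cH:2][cH:9][cH:10][cH:6]1`, and with what sits around the reacting atoms. C8 carries the trifluoromethyl group and is bonded to the carbonyl carbon C1, to C2 and to C3. C3 carries the methoxy group and is double-bonded to C6. C10 is the other ring-junction carbon: it holds one hydrogen and the ring oxygen O4, and it is bonded to C6 and C9. C2 and C9 share the second double bond of the carbon ring, and each has one hydrogen. O4 is bonded to C1, so these two atoms make a bridge across the ring.

Reading from left to right, C8-C1 and C10-O4 are the two bonds that break. O4-C1 rises to a double bond, and C1 leaves with its two oxygens as carbon dioxide. The six ring carbons stay behind as a benzene ring, with the methoxy group on C3 and the trifluoromethyl group on the neighbouring C8. The step drawn here, read from left to right, is a retro-Diels-Alder loss of carbon dioxide from the bicyclic adduct of a 2-pyrone and an alkyne.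

For anyone planning to make or keep this compound, the questions are plain. How high is the climb to the saddle point? Where does the count start? How far does the number move with the method, and how far with a surrounding medium?

To begin, barriers are counted from the reactant at its lowest located minimum; unless something else is named they are given in electronic energy, in the gas phase, at ωB97M-V/def2-TZVP//B3LYP-D3(BJ)/def2-SVP. On that footing the calculation arrives at a barrier of 17.6 kcal/mol in electronic energy above the reactant at its lowest located minimum at ωB97M-V/def2-TZVP//B3LYP-D3(BJ)/def2-SVP in the gas phase.

One molecule goes in, and the count has two possible starting points: the reactant at its lowest located minimum and the structure at the start of the path. From the second of these, the climb comes out as a barrier of 17.6 kcal/mol in electronic energy above the minimum at the reactant end of the path at ωB97M-V/def2-TZVP//B3LYP-D3(BJ)/def2-SVP in the gas phase.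

Now keep the geometries and change the method. The barrier in electronic energy above the reactant at its lowest located minimum in the gas phase, always with the saddle point and the minima on both sides as optimised at B3LYP-D3(BJ)/def2-SVP, comes to 12.8 kcal/mol at B3LYP-D3(BJ)/def2-SVP, 19.0 kcal/mol at M06-2X/6-31G(d), 17.9 kcal/mol at ωB97X-D/def2-SVP, 16.4 kcal/mol at ωB97X-D/def2-TZVP and 17.6 kcal/mol at ωB97M-V/def2-TZVP.

Each of the other methods can also be set beside the one that made the geometries. Here, going from B3LYP-D3(BJ)/def2-SVP to M06-2X/6-31G(d)//B3LYP-D3(BJ)/def2-SVP, in electronic energy in the gas phase, raises the barrier, counted from the reactant at its lowest located minimum, by 6.2 kcal/mol. Likewise, going from B3LYP-D3(BJ)/def2-SVP to ωB97X-D/def2-SVP//B3LYP-D3(BJ)/def2-SVP, in electronic energy in the gas phase, raises the barrier, counted from the reactant at its lowest located minimum, by 5.1 kcal/mol. In the same way, going from B3LYP-D3(BJ)/def2-SVP to ωB97X-D/def2-TZVP//B3LYP-D3(BJ)/def2-SVP, in electronic energy in the gas phase, raises the barrier, counted from the reactant at its lowest located minimum, by 3.6 kcal/mol.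

What does a surrounding medium do to the climb? With the first of two media, going from the gas phase to a conductor-like polarizable continuum model of toluene at B3LYP-D3(BJ)/def2-SVP, in electronic energy, lowers the barrier, counted from the reactant at its lowest located minimum, by 1.1 kcal/mol, and going from the gas phase to the SMD (solvation model based on density) continuum model of toluene at B3LYP-D3(BJ)/def2-SVP, in electronic energy, moves the barrier, counted from the reactant at its lowest located minimum, by 0.9 kcal/mol, which counts as about the same. With the second, going from the gas phase to a conductor-like polarizable continuum model of acetonitrile at B3LYP-D3(BJ)/def2-SVP, in electronic energy, lowers the barrier, counted from the reactant at its lowest located minimum, by 2.1 kcal/mol, and going from the gas phase to the SMD (solvation model based on density) continuum model of acetonitrile at B3LYP-D3(BJ)/def2-SVP, in electronic energy, lowers the barrier, counted from the reactant at its lowest located minimum, by 1.9 kcal/mol.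

Where does the step lead? The path shows a reaction energy in electronic energy between the minima at the two ends of the path at B3LYP-D3(BJ)/def2-SVP in the gas phase that comes to -55.1 kcal/mol. The step has a reaction energy in electronic energy between the minima at the two ends of the path at ωB97M-V/def2-TZVP//B3LYP-D3(BJ)/def2-SVP in the gas phase that comes to -49.3 kcal/mol.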